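`[H]/N=[C:3](\C)[N:5](C)C(N)N.[H][H]`

As drawn, C3 has three neighbours: a doubly bonded nitrogen that carries one hydrogen, a methyl group, and N5. N5 in turn carries a methyl group and a carbon bearing two amino groups, and it has no hydrogen of its own. The other partner is a hydrogen molecule made up of Ha and Hb. The step reads `[H]/N=[C:3](\C)[N:5](C)C(N)N.[H][H]>>[H]/N=[CH:3]\C.C[NH:5]C(N)N`. From the labels, C3-Hb forms, N5-Ha forms, Ha-Hb breaks and N5-C3 breaks. Hb ends up on C3 and Ha on N5. One product keeps the doubly bonded nitrogen and the methyl group on C3; the other keeps both substituents of N5. At the saddle point the reacting atoms C3, N5, Ha and Hb form a ring of four atoms.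

The saddle point and the minima on both sides were optimised at B3LYP-D3(BJ)/def2-SVP. The levels B3LYP/def2-SVP and ωB97M-V/def2-TZVP are single points on those structures. How high does this saddle point lie above the separated molecules, and how far does that number differ from level to level? What is the energy balance between the two sides?

Barriers are counted from the separated molecules; unless something else is named they are given in electronic energy, in the gas phase, at B3LYP-D3(BJ)/def2-SVP. The first shift concerns the dispersion term. At B3LYP-D3(BJ)/def2-SVP, in electronic energy, the D3(BJ) dispersion term lowers the barrier, counted from the separated molecules, by 3.7 kcal/mol. The remaining level differs in functional and in basis set at once. In electronic energy in the gas phase, the change from B3LYP-D3(BJ)/def2-SVP to ωB97M-V/def2-TZVP//B3LYP-D3(BJ)/def2-SVP raises the barrier, counted from the separated molecules, by 2.9 kcal/mol.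

The barriers themselves come next. Keeping the structures of the saddle point and of the minima on both sides as B3LYP-D3(BJ)/def2-SVP gave them, the barrier in electronic energy above the separated molecules in the gas phase is 59.5 kcal/mol at B3LYP-D3(BJ)/def2-SVP, 63.3 kcal/mol at B3LYP/def2-SVP and 62.4 kcal/mol at ωB97M-V/def2-TZVP.

Now the two sides of the reaction, each as relaxed molecules. For the products against the reactants, the calculation yields a 2.1 kcal/mol reaction energy in electronic energy between the separate, relaxed molecules of the two sides at B3LYP-D3(BJ)/def2-SVP in the gas phase. Beside it stands a -2.6 kcal/mol reaction energy in electronic energy between the separate, relaxed molecules of the two sides at B3LYP/def2-SVP//B3LYP-D3(BJ)/def2-SVP in the gas phase. The third level gives a -1.1 kcal/mol reaction energy in electronic energy between the separate, relaxed molecules of the two sides at ωB97M-V/def2-TZVP//B3LYP-D3(BJ)/def2-SVP in the gas phase.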